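The reactant end of the path, before any bond has started to change, holds a single molecule, the borane adduct of cyclobutanone. The reaction as drawn is `C1C[C:1](=[O+:6][BH3-:5])C1>>C1C[CH:1]([O:6][BH2:5])C1`. In plain form the reactant is `[BH3-][O+]=C1CCC1` and the product is `BOC1CCC1`. The step drawn here, read from left to right, is a hydride shift from boron to carbon in the Lewis adduct of a borane and a carbonyl compound.

The carbon skeleton of the adduct is a ring of four carbon atoms: one carbonyl carbon and three methylene groups. The reacting carbon, C1, is that carbonyl carbon. It carries no hydrogen as drawn, and its neighbours are O6 and two of the methylene groups of the ring. The third methylene group is bonded to those two and to no reacting atom. O6 is joined to C1 by a double bond and to B5 by a single bond, and it carries a formal positive charge. B5 carries the formal negative charge and three hydrogens, of which H5 is the one that moves. The other two hydrogens on B5 stay in place, and no bond to them appears among the changes.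

The hydrogen H5 travels between two atoms that are both bonded to O6, namely B5 and C1. Of the bonds to this hydrogen, one breaks and one forms: B5-H5 breaks, and H5-C1 forms as a new bond at the carbonyl carbon. C1-O6 drops to a single bond. B5-O6 is drawn as a single bond on both sides of the reaction.

The product is an alkoxyborane. C1 now carries four neighbours: the former H5, O6 and the two methylene groups. The ring of the product has four carbon atoms, as the ring of the adduct has. O6 links the ring carbon C1 to B5, and B5 carries two hydrogens besides O6. The product as drawn has no formal charges, on O6, on B5 or elsewhere.

Energies are electronic, at B3LYP-D3(BJ)/def2-SVP in the gas phase, counted from the minimum at the reactant end of the path; how far a bond has come means the share made of its change in Wiberg bond order between the path's two ends. 16.0 kcal/mol up to the saddle point, -33.4 kcal/mol from end to end of the path. The saddle point in numbers: H5-C1 2.06 Å (bond order 0.06) and B5-H5 1.24 Å (bond order 0.88). On the mean the two forming and breaking bonds have come 7% of their way at the saddle point; the 85 steps of its class computed alike show a median of 10%, eight of ten between 4% and 14%: this step lies inside that span. Cut in two at their median reaction energy, -37.5 kcal/mol, these steps part so: the more downhill half has its saddle points at a median of 12%, the other half at 10%: 2 points apart, the more downhill half the further along, but step by step the tie is weak (a correlation of -0.16 between reaction energy and progress; short of -0.50): in this class the two halves do not part clearly; this step is of the less downhill half. Beside two other classes computed alike, from the most downhill on, each with its median reaction energy and the median of how far the bonds have come at its saddle points: this step's class, 85 steps: -37.5 kcal/mol, 10%; a transfer of two hydrogens from an amine borane to a carbonyl group, 148 steps: -16.1 kcal/mol, 38%; a [2+2] cycloreversion of a beta-lactam to an alkene and an isocyanate, 35 steps: +13.6 kcal/mol, 66%. A next step of this step's class has 6 points to allow for around the class's median: eight of ten or more of its steps keep within that.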